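`C[C:2]1(C)[S:1][CH:3]=[CH:5][CH:8]=[C:7]1c1ccc(C#N)cc1>>C[C:2](C)=[C:7](c1ccc(C#N)cc1)/[CH:8]=[CH:5]\[CH:3]=[S:1]`

`C[C:2]1(C)[CH:7]=[CH:8][CH:5]=[CH:3][S:1]1>>C[C:2](C)=[CH:7]/[CH:8]=[CH:5]\[CH:3]=[S:1]`

Taken from left to right as drawn, the one reaction is a six-electron ring opening of a 2H-thiopyran, in which the bond from sulfur to the saturated ring carbon breaks, to an open-chain thiocarbonyl compound with a cis middle double bond and so is the other.

Both the 4-cyanophenyl member and the hydrogen member have the same kind of ring on the left-hand side: six atoms, one sulfur and five carbons, with two methyl groups on the one saturated carbon. The labels run the same way in both drawings. S1 is bonded to C2 and C3, C2 carries the two methyl groups and is bonded to C7, and the ring closes through C7, C8, C5 and C3. The right-hand side of each reaction is an open chain running from S1 through C3, C5, C8 and C7 to C2.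

In both reactions, S1-C2 breaks, and the six-membered ring is gone on the right. S1-C3 rises to a double bond, C2-C7 rises to a double bond, and C8-C5 rises to a double bond. C7-C8 drops to a single bond, and C5-C3 drops to a single bond.

The one group that is changed sits on C7. The hydrogen member has a hydrogen atom there, and the 4-cyanophenyl member has a 4-cyanophenyl group. It stays on C7 on both sides, directly on an atom whose bonds change, and that atom is next to C2, one end of the broken bond. In the 4-cyanophenyl member, the cyano group stands on the benzene ring, opposite the carbon bonded to C7.

The level B3LYP-D3(BJ)/def2-SVP and the gas phase are common to the four reaction energies; one definition serves both members: right-hand side less left-hand side, taken between the reactant and the product, each at its lowest located minimum; which member has the lower, that is the more negative, reaction energy is said only for differences above 1.0 kcal/mol; the four numbers rest on the structures optimised at B3LYP-D3(BJ)/def2-SVP, on which the harmonic frequencies are computed at the same level; in the free energies the temperature is 298.15 K and each molecule is an ideal gas at 1 atm.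

In electronic energy the 4-cyanophenyl member shows a reaction energy of 16.1 kcal/mol, the hydrogen member one of 10.9 kcal/mol; the hydrogen member's reaction energy is the lower of the two, by 5.2 kcal/mol.

The 4-cyanophenyl member has a reaction energy of 13.1 kcal/mol in free energy, the hydrogen member one of 7.8 kcal/mol; the hydrogen member's reaction energy is the lower of the two, by 5.3 kcal/mol.

Subtracting the 4-cyanophenyl member's reaction energy from the hydrogen member's gives the energy of a formal exchange: the hydrogen member's reaction forwards, the 4-cyanophenyl member's backwards.

Between electronic energy and free energy the shifts in reaction energy are -3.0 kcal/mol for the 4-cyanophenyl member, -3.1 kcal/mol for the hydrogen member; that takes the difference from -5.2 kcal/mol to -5.3 kcal/mol: a change of 0.1 kcal/mol.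

For 222 pairs from 205 reactions of the class, one reaction energy shifts by 2.8 kcal/mol and a pair's difference by 0.3 kcal/mol (median sizes); in eight pairs out of ten the difference changes by 0.6 kcal/mol at most; a lower member is named in electronic energy in 181 pairs; in free energy that member stays lower in 171, gives way in none, and the call is too close in 10; that count includes this pair.

For one more pair from the class, take the difference in free energy to be its value in electronic energy: within 0.6 kcal/mol of that value eight times out of ten; the ranking is kept in 171 of 181 ranked pairs; for a single reaction energy the median shift is 2.8 kcal/mol, two times the difference's 0.3 kcal/mol or more; what is measured is the change of the kind of energy, not the error of the harmonic treatment.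

In this pair the difference changes by 0.1 kcal/mol, within the rule's 0.6 kcal/mol; the hydrogen member stays the lower member, in electronic energy and in free energy.

How often such an estimate holds was counted on some computed cases of the class; for further cases it may hold less often.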